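Start with what sits on the reacting atoms in `c1ccc([C:5]#[N+:2][CH2-:4])cc1.Brc1ccc([C:3]#[CH:1])cc1>>Brc1ccc([C:3]2=[CH:1][C:5](c3ccccc3)=[N:2][CH2:4]2)cc1`: a phenyl ring on C5, two hydrogens on C4, a bromophenyl ring on C3 and one hydrogen on C1.

The step drawn here, read from left to right, is a 1,3-dipolar cycloaddition of a nitrile ylide to an alkyne.

One molecule, `[CH2-:4][N+:2]#[C:5]c1ccccc1`, is the ylide. Its reacting part is a chain of three atoms, C5, N2 and C4, with the phenyl ring at the C5 end and a methylene at the C4 end. As drawn, C5 and N2 share a triple bond, N2 carries a formal plus charge, C4 carries a formal minus charge, and a single line joins N2 to C4. The molecule as a whole is neutral.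

The other molecule, `[CH:1]#[C:3]c1ccc(Br)cc1`, is an alkyne with its triple bond at the end of the chain. C1 is the terminal carbon and keeps its hydrogen. C3 is the inner carbon and is attached directly to the ring. The bromine stands on that ring, para to the alkyne, and the carbon-bromine bond is the same on both sides of the arrow. The phenyl ring on C5 is also carried through unchanged.

Two bonds form. C5-C1 joins the phenyl-bearing end of the ylide to the terminal alkyne carbon. C4-C3 joins the methylene end to the alkyne carbon that bears the bromophenyl ring. C1-C3 drops to a double bond. No atom is lost and no hydrogen changes place.

New in `Brc1ccc([C:3]2=[CH:1][C:5](c3ccccc3)=[N:2][CH2:4]2)cc1` is a ring of five atoms, closed through C3, C1, C5, N2 and C4. It holds one double bond between C3 and C1 and another between C5 and N2, and it bears no formal charges.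

In this class two molecules meet at the saddle point; level, geometries and harmonic frequencies: B3LYP-D3(BJ)/def2-SVP, gas phase; both barriers count from the separated molecules.

Vibrations keep half a quantum each even at absolute zero: the zero-point energy; its change on the way to the saddle point goes into the barrier.

In electronic energy 4.1 kcal/mol, with zero-point energy 4.4 kcal/mol: this reaction's correction comes to +0.3 kcal/mol.

Over 31 counted reactions of the class: a median of +0.7 kcal/mol, +0.4 kcal/mol to +1.1 kcal/mol for four in five.

For a further reaction of the class: its electronic barrier plus 0.7 kcal/mol, margin 0.4 kcal/mol: enough in at least four of five counted reactions.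

Here: 4.8 kcal/mol by the sum, 4.4 kcal/mol by the calculation: 0.4 kcal/mol apart, inside the margin.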